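Let us begin with what the two paths share. On the board we have `O=[C:8]=[C:3](F)F` and `[CH:7]#[C:2]C(C)C`, and these same two molecules are the starting point of everything we discuss today. The first has a carbonyl carbon, C8, double-bonded to a carbon that bears two fluorines, C3. The second is a terminal alkyne: C2 carries the isopropyl group and C7 carries the hydrogen. Each product, once drawn out, holds a four-membered ring with a ketone in it and a ring double bond. Whichever way the molecules meet, two new bonds form. As drawn, C3-C8 drops to a single bond, and the triple bond C2-C7 ends as a double bond.

The fork lies in which alkyne carbon goes to which partner. We write one option as `O=[C:8]=[C:3](F)F.CC(C)[C:2]#[CH:7]>>CC(C)[C:2]1=[CH:7][C:3](F)(F)[C:8]1=O`, the substituted carbon to carbonyl carbon path. Here C8-C2 and C3-C7 are the new bonds. We write the other option as `O=[C:8]=[C:3](F)F.CC(C)[C:2]#[CH:7]>>CC(C)[C:2]1=[CH:7][C:8](=O)[C:3]1(F)F`, the unsubstituted carbon to carbonyl carbon path. Here C8-C7 and C3-C2 are the new bonds.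

That leaves us with open questions. How far has each new bond come at each transition state? How high does each barrier stand? And what sets the two transition states apart?

We need some vocabulary before we go on: by bond order is meant the Wiberg bond order in the IAO basis, by charge the IAO charge, at B3LYP-D3(BJ)/def2-SVP. Take the substituted carbon path and look at its saddle point. There, C8-C2 has covered 35% of the way to its product bond order at the transition state of the substituted carbon to carbonyl carbon path, and C3-C7 has covered 10% of the way to its product bond order. Now we move across the board to the unsubstituted carbon path. At its saddle point, C8-C7 has covered 34% of the way to its product bond order at the transition state of the unsubstituted carbon to carbonyl carbon path, and C3-C2 has covered 8% of the way to its product bond order. Where do these structures sit on the way from the separate molecules to the ring? The transition state is early in both paths.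

Now for the heights, and we fix our terms: what follows is electronic energy at ωB97M-V/def2-TZVP on geometries from B3LYP-D3(BJ)/def2-SVP in the gas phase, with each barrier counted from the separated molecules, wherever nothing else is named. Taking the paths in the order we drew them, from the substituted carbon to carbonyl carbon path to the unsubstituted carbon to carbonyl carbon path the barrier in electronic energy above the separated molecules at ωB97M-V/def2-TZVP//B3LYP-D3(BJ)/def2-SVP in the gas phase goes down by 1.3 kcal/mol, from 6.7 kcal/mol to 5.4 kcal/mol. With those two barriers on the board, the unsubstituted carbon to carbonyl carbon path is favoured over the substituted carbon to carbonyl carbon path, of the paths computed. How do the two ring products stand against the starting molecules? The reaction energy in electronic energy between the separate, relaxed molecules of the two sides at ωB97M-V/def2-TZVP//B3LYP-D3(BJ)/def2-SVP in the gas phase on the substituted carbon to carbonyl carbon path, -74.0 kcal/mol, and that on the unsubstituted carbon to carbonyl carbon path, -74.5 kcal/mol, are about the same.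

Back to the transition states, one question at a time. Which new bond has come further on the substituted carbon path? C8-C2 is further along than C3-C7 at the transition state of the substituted carbon to carbonyl carbon path. And on the unsubstituted carbon path? There the calculation tells us that at the transition state of the unsubstituted carbon to carbonyl carbon path, C8-C7 is further along than C3-C2. What about the charges on the two carbons of the starting carbonyl partner? The two paths are about the same in the charge on C3 and the charge on C8, all at the transition state. That sends us to the two alkyne carbons, path by path. The optimised structures have C2 with a charge of 0.03 e at the transition state of the substituted carbon to carbonyl carbon path and C7 with a charge of -0.14 e. Across the fork we read C7 with a charge of -0.19 e at the transition state of the unsubstituted carbon to carbonyl carbon path and C2 with a charge of 0.08 e. One comparison remains, at the level that supplied the geometries: the barrier in electronic energy above the separated molecules at B3LYP-D3(BJ)/def2-SVP in the gas phase on the substituted carbon to carbonyl carbon path, 2.4 kcal/mol, is higher than that on the unsubstituted carbon to carbonyl carbon path, 1.1 kcal/mol.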